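`C/[CH:8]=[CH:7]/[CH:5]=[CH:6]/Cl.FC(F)(F)[CH:3]=[O:1]`

Look first at what sits on the reacting atoms. Each diene is a five-carbon chain with a methyl group on C8 and the varied group on C6: chlorine in the chloro member, `C/[CH:8]=[CH:7]/[CH:5]=[CH:6]/Cl`, and a methoxy group in the methoxy member, `C/[CH:8]=[CH:7]/[CH:5]=[CH:6]/OC`. Both meet the same aldehyde, `[O:1]=[CH:3]C(F)(F)F`, which has its trifluoromethyl group on C3. C6-C3 forms, C8-O1 forms, C3-O1, C5-C6 and C7-C8 drop to single bonds, C5-C7 rises to a double bond, and a six-membered ring closes. The varied group stands directly on C6, an atom that gains a bond.

The forecaster reasoned that the trifluoromethyl group would make C3 strongly electrophilic, so that the rate would depend on how electron-rich the diene was. It reasoned that the oxygen lone pair of the methoxy group would push electron density through the diene. It thought that the inductive pull of chlorine would largely cancel its lone-pair donation. The forecaster expected the methoxy member to have the clearly lower barrier, and it guessed the width of the gap as well.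

Energies come next: the level is ωB97M-V/def2-TZVP//B3LYP-D3(BJ)/def2-SVP in the gas phase and the energies are given in electronic energy, unless something else is named; a barrier is counted from the separated molecules. The blind forecast that the methoxy member would have the lower barrier does not hold: the barrier in electronic energy above the separated molecules at ωB97M-V/def2-TZVP//B3LYP-D3(BJ)/def2-SVP in the gas phase for the methoxy member, 19.7 kcal/mol, is higher than that for the chloro member, 17.5 kcal/mol. On the size of the gap, the blind forecast of 5.0 kcal/mol for the gap by which the methoxy member would lie below the other, both barriers taken in electronic energy above the separated molecules at ωB97M-V/def2-TZVP//B3LYP-D3(BJ)/def2-SVP in the gas phase, came out 7.2 kcal/mol too large. In the calculation, the barrier in electronic energy above the separated molecules at ωB97M-V/def2-TZVP//B3LYP-D3(BJ)/def2-SVP in the gas phase of the chloro member lies 2.2 kcal/mol below that of the methoxy member.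

Now to the transition states. At the transition state of each member the reacting atoms form a ring of six atoms, and both are exo. The bond to ask about next is C6-C3, at the carbon that carries the varied group. The optimised structures have C6-C3 at 2.11 Å and C8-O1 at 1.99 Å at the transition state of the methoxy member, and C6-C3 at 2.11 Å and C8-O1 at 2.06 Å at the transition state of the chloro member. Bond orders are Wiberg bond orders in the IAO basis, at B3LYP-D3(BJ)/def2-SVP. The two members are about the same in the C6-C3 distance and the mean share of their change in bond order that the two forming bonds have made, all at the transition state.

The other new bond, C8-O1, stands at the methyl end of the diene. C8-O1 at the transition state of the chloro member, 2.06 Å, is longer than that bond at the transition state of the methoxy member, 1.99 Å. How evenly do the two new bonds come along in each member? The synchronicity at the transition state of the methoxy member, 0.95, is larger than that at the transition state of the chloro member, 0.88.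

The step ends at the ring products, `C[C@@H]1C=C[C@H](Cl)[C@@H](C(F)(F)F)O1` from the chloro member and `CO[C@@H]1C=C[C@H](C)O[C@H]1C(F)(F)F` from the methoxy member. The reaction energy in electronic energy between the separate, relaxed molecules of the two sides at ωB97M-V/def2-TZVP//B3LYP-D3(BJ)/def2-SVP in the gas phase for the methoxy member, -30.7 kcal/mol, is higher than that for the chloro member, -34.4 kcal/mol. For a second reading of the barriers, the barrier in electronic energy above the separated molecules at B3LYP-D3(BJ)/def2-SVP in the gas phase for the chloro member, 10.9 kcal/mol, is lower than that for the methoxy member, 13.1 kcal/mol.

Does the C8-O1 distance at the transition state go along with the barrier here?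

In this pair the lower barrier in electronic energy above the separated molecules at ωB97M-V/def2-TZVP//B3LYP-D3(BJ)/def2-SVP in the gas phase goes with the longer C8-O1 distance at the transition state.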